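`N#Cc1cccc([C@H:2]2[CH:7]=[CH:5][CH2:6][N:1]=[N:3]2)c1`

Notes to self on this step. Bonds to break: C2-N3 and C6-N1, the two ring bonds that tie the nitrogen pair to carbon. No new link between atoms appears anywhere; everything else is a change of bond order. C2-C7 rises to a double bond and C5-C6 rises to a double bond, while C7-C5 drops to a single bond. N1-N3, drawn double in the ring, ends as the triple bond of dinitrogen.

The starting material is `N#Cc1cccc([C@H:2]2[CH:7]=[CH:5][CH2:6][N:1]=[N:3]2)c1`, a six-membered ring made of C2, C7, C5, C6, N1 and N3. C2 carries the benzene ring with its cyano group in the meta position, and C6 is the ring's methylene. Two molecules come out: the diene `[CH2:6]=[CH:5]/[CH:7]=[CH:2]\c1cccc(C#N)c1` and `N#N`. The aryl group stays on C2, and C6 becomes the methylene end of the diene.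

The step drawn here, read from left to right, is a retro-Diels-Alder loss of dinitrogen from a 3,6-dihydropyridazine to a diene.

The saddle point and the minima on both sides were optimised at B3LYP-D3(BJ)/def2-SVP in gas phase, and every other level here is a single point on those geometries. How high is the barrier at the level of the geometry? What does going to each of the other two levels do to it? And what happens to the reaction energy? Energies are given in electronic energy at B3LYP-D3(BJ)/def2-SVP in the gas phase, unless something else is named, and a barrier is counted from the reactant at its lowest located minimum.

Shifts come before heights. A change of basis set comes first. Set against B3LYP-D3(BJ)/def2-SVP, B3LYP-D3(BJ)/6-31G(d)//B3LYP-D3(BJ)/def2-SVP moves the barrier, counted from the reactant at its lowest located minimum, by 0.7 kcal/mol, which counts as about the same, both in electronic energy in the gas phase. Next comes a change of density functional. Set against B3LYP-D3(BJ)/def2-SVP, ωB97X-D/def2-SVP//B3LYP-D3(BJ)/def2-SVP raises the barrier, counted from the reactant at its lowest located minimum, by 6.2 kcal/mol, both in electronic energy in the gas phase.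

Now the heights themselves, in the same order, opening with the level of the geometry. The step has an 8.6 kcal/mol barrier in electronic energy above the reactant at its lowest located minimum at B3LYP-D3(BJ)/def2-SVP in the gas phase. With the other basis set, the same step comes out with an 8.0 kcal/mol barrier in electronic energy above the reactant at its lowest located minimum at B3LYP-D3(BJ)/6-31G(d)//B3LYP-D3(BJ)/def2-SVP in the gas phase. With the other density functional, the calculation finds a 14.9 kcal/mol barrier in electronic energy above the reactant at its lowest located minimum at ωB97X-D/def2-SVP//B3LYP-D3(BJ)/def2-SVP in the gas phase.

Last, the two ends of the step: the ring on one side, the diene and dinitrogen on the other. For this change the calculation finds a reaction energy in electronic energy between the separate, relaxed molecules of the two sides at B3LYP-D3(BJ)/def2-SVP in the gas phase that comes to -34.7 kcal/mol. The single point with the other basis set has a reaction energy in electronic energy between the separate, relaxed molecules of the two sides at B3LYP-D3(BJ)/6-31G(d)//B3LYP-D3(BJ)/def2-SVP in the gas phase that comes to -33.6 kcal/mol. The single point with the other density functional has a reaction energy in electronic energy between the separate, relaxed molecules of the two sides at ωB97X-D/def2-SVP//B3LYP-D3(BJ)/def2-SVP in the gas phase that comes to -31.6 kcal/mol. Outside that comparison, ωB97M-V/def2-TZVP, which benchmarks usually find more accurate, gives this step a reaction energy of -38.6 kcal/mol on the same geometries. ωB97M-V/def2-TZVP also gives this step a barrier of 13.3 kcal/mol, though there it is not clearly the better level.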